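`c1c[n:1][c:4](-[n:6]2[c:5](nc[c:2]2[N+:3]([O-])=O)[CH3:7])[c:8]2ccc(nc21)O`
`c1cccc(NC(c2[c:12]([CH3:10])[n:9]([n:13]n2)-[c:11]2[c:16]3ccc(cc3nc[cH:14]2)Cl)=O)c1`

A: The part that moves is N6-C4 in `c1c[n:1][c:4](-[n:6]2[c:5](nc[c:2]2[N+:3]([O-])=O)[CH3:7])[c:8]2ccc(nc21)O`, case A, and N9-C11 in `c1cccc(NC(c2[c:12]([CH3:10])[n:9]([n:13]n2)-[c:11]2[c:16]3ccc(cc3nc[cH:14]2)Cl)=O)c1`, case B.

B: Each of those bonds joins a nitrogen of a five-membered ring to a carbon of a six-membered ring, and that six-membered ring is fused to a second one. Away from the bonds, case A carries a hydroxyl group on the second ring, while case B carries a chlorine there and a phenyl amide group on its five-membered ring.

A: In each the step is a rotation about the bond between two aromatic rings, through the plane.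

B: Where do the numbers come from?

A: The neural network potential OrbMol v2 yielded coordinates and energies.

B: Which atoms flank each axis?

A: Next to the axis of case A, C8 belongs to a fused ring, N1 is bare, C5 bears a methyl group and C2 bears a nitro group. Around N9-C11 of case B, N13 is bare, C12 bears a methyl group, C14 bears a hydrogen and C16 belongs to a fused ring.

B: Both drawings keep the methyl group on the five-membered ring and the fused ring on the six-membered side. The bare nitrogen changes sides, though: it sits in the six-membered ring of case A and in the five-membered ring of case B. The remaining site differs too, with a nitro group on the five-membered ring of case A and a plain ring carbon in the six-membered ring of case B.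

A: Which edges meet on the way through?

B: At the top of the barrier C5 of case A faces N1 and C2 faces C8. In the flat form of case B C12 lines up with C14, and N13 with C16.

A: Case A sends its nitro group past the fused ring, while case B sends only a bare nitrogen past it.

B: How far do the rings turn?

A: The angle between the two ring planes of case A reads 19° at the top of the barrier, against about 75° in the starting form and about 75° in the final form. At the top of the barrier the angle between the two ring planes of case B comes to 0°; it is about 60° in the starting form and about 60° in the final form.

B: And the contacts at each edge?

A: On the edge where C5 of case A faces N1, the closest contact at the top of the barrier is H7···N1 at 2.52 Å. Where C12 of case B passes C14, the nearest approach is H10···H14 at 2.02 Å.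

B: Does anything else move in case A?

A: C2-N3 of case A turns as well on the way.

B: The zero is the starting form, in gas-phase electronic energy.

A: The calculation shows a barrier of 24.8 kcal/mol for case A and a climb of 7.8 kcal/mol to the saddle point for case B.

B: A single starting conformer stands behind each barrier.

A: Start and end are drawn alike in each molecule. End minus start of case A is 0.0 kcal/mol, too little to call one the lower. The end of case B lies at 0.0 kcal/mol against the start, which counts as level.

B: Now put the two climbs side by side.

A: Case B passes over a barrier 17.0 kcal/mol lower than that of case A.

B: What reference stands behind these energies?

A: The potential approximates ωB97M-V/def2-TZVPD.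

B: Does the gap come from the axis alone?

A: These molecules differ in more than the groups next to the axis.

B: How many saddle points were located?

A: Each molecule has one located transition state here, and others may exist.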